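The question is which bonds change between which atoms in the step below, and where its barrier stands among the steps of its class.

The step as drawn is `C[C:7]([CH3:3])=[CH:9]/[CH:4]=[N:2]/c1cccc([N+](=O)[O-])c1>>C[C:7](=[CH2:3])/[CH:9]=[CH:4]\[NH:2]c1cccc([N+](=O)[O-])c1`. In the reactant, C7 carries two methyl groups, one of them labelled C3 with its hydrogen H3, and a double bond to C9, which bears one hydrogen. C4, also with one hydrogen, is joined to C9 and doubly bonded to N2. N2 also carries a phenyl ring with a nitro group meta to the nitrogen, and the imine double bond is drawn with C9 and that ring trans. None of the reacting atoms bears a formal charge; the only charges drawn are those of the nitro group.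

As drawn, from left to right, this step is a [1,5] sigmatropic shift of hydrogen from a methyl group, cis to the imine carbon and facing the lone pair of nitrogen, to the nitrogen of a 1-azadiene, giving a dienamine.

The carbon C3 that gives up H3 and the nitrogen N2 that takes it are linked through C7, C9 and C4, a chain of five heavy atoms. The H3-C3 bond breaks and the H3-N2 bond forms, so N2 now bears the former H3 and the aryl ring. C3 becomes a methylene end: C3-C7 rises to a double bond, while C7-C9 drops to a single bond. C9-C4 rises to a double bond, drawn with C7 and N2 cis, and C4-N2 drops to a single bond.

Both barriers are electronic energies in the gas phase, counted from the reactant at its lowest located minimum, on geometries from B3LYP-D3(BJ)/def2-SVP. From M06-2X/def2-TZVP to ωB97M-V/def2-TZVP this step's barrier goes from 28.8 kcal/mol to 29.5 kcal/mol: by +0.7 kcal/mol. In its class the 193 steps computed alike have a median move of +0.5 kcal/mol; eight of ten moves range from +0.2 kcal/mol to +0.8 kcal/mol: this step lies inside that span. The barrier at ωB97M-V/def2-TZVP of a next step computed alike is estimated by its barrier at M06-2X/def2-TZVP with the class's median added, give or take 0.3 kcal/mol: in the class itself that held for eight of ten or more of the steps. With no median added, this step's two barriers, 28.8 kcal/mol and 29.5 kcal/mol, are 0.7 kcal/mol apart; once the median is added the distance is 0.2 kcal/mol (the sum: 29.3 kcal/mol): within the allowance. This step is itself among the 193 steps counted.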